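Student: Which bonds change in `COC(=O)[N-:5][N+:6](C)=[CH2:7].C[CH:4]=[CH2:8]>>COC(=O)[N:5]1[N:6](C)[CH2:7][C@@H:4](C)[CH2:8]1`, and what does the barrier of this step come to in two kinds of calculation?

Tutor: Two bonds have to be made, C7-C4 and N5-C8. No bond is broken outright: C7-N6 drops to a single bond, and C4-C8 drops to a single bond. The step drawn here, read from left to right, is a 1,3-dipolar cycloaddition of an azomethine imine to an alkene.

Take the structures one at a time. The azomethine imine, `[CH2:7]=[N+:6](C)[N-:5]C(=O)OC`, is an open chain of three atoms: N5, N6 and C7. N5 carries the formal negative charge and a methoxycarbonyl group. N6 carries the formal positive charge and a methyl group, and it is double-bonded to C7. C7 is a methylene end with two hydrogens and no other substituent.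

The alkene, `[CH2:8]=[CH:4]C`, is propene. C4 carries a methyl group and one hydrogen, and C8 is a methylene end with two hydrogens.

The two ends of the three-atom chain, N5 and C7, are the atoms that take up the alkene. The orientation as drawn is fixed by the labels: C7 is joined to the methyl-bearing C4, and N5 is joined to the methylene carbon C8.

The product, `COC(=O)[N:5]1[CH2:8][C@H:4](C)[CH2:7][N:6]1C`, has a new saturated five-membered ring of two nitrogens and three carbons, and it has no formal charges. The methoxycarbonyl group stays on N5, the methyl group stays on N6, and C4 is a stereocentre as drawn.

The transition state of this step has the exo shape.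

The geometries come from B3LYP-D3(BJ)/def2-SVP; the barriers, electronic energies in the gas phase, count from the separated molecules. This step's barrier is 2.6 kcal/mol at B3LYP-D3(BJ)/def2-SVP and 6.8 kcal/mol at B3LYP-D3(BJ)/def2-TZVP: it moves by +4.2 kcal/mol. In its class, 95 steps computed alike, the same change comes to +4.2 kcal/mol in the median and to between +3.5 kcal/mol and +5.0 kcal/mol in eight of ten: this step lies inside that span. What to allow for on a next step of this class computed alike: 0.8 kcal/mol around the barrier at B3LYP-D3(BJ)/def2-SVP with the class's median added, as in eight of ten or more of these steps. For this step the sum is 6.8 kcal/mol and the barrier at B3LYP-D3(BJ)/def2-TZVP 6.8 kcal/mol: 0.0 kcal/mol apart, within the allowance; with nothing added the two barriers lie 4.2 kcal/mol apart; this step is one of the 95 steps counted.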